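`[H]/[N:7]=C(/C(=O)[NH2:12])C(N)C(N)=O>>[H]/[N:12]=C(\[O-])C([C@@H](N)C(N)=O)=[NH2+:7]` is the first reaction, and `N[C:5](C(=O)O)([OH:6])[CH:2]=[C:10]=[O:11]>>N/[C:5](C(=O)O)=[CH:2]/[C:10](=[O:11])[OH:6]` is the second reaction.

Which of the two has the higher barrier in electronic energy, the shift of a hydrogen from an amide nitrogen to an imine nitrogen or the move of a hydroxyl group onto a ketene carbon, and what gap lies between them in free energy?

The starting molecule of the first reaction, `[H]/[N:7]=C(/C(=O)[NH2:12])C(N)C(N)=O`, is an open chain of four carbon atoms. Both ends of the chain are primary amide groups. One inner carbon is an imine carbon, doubly bonded to N7, and N7 bears one hydrogen. The other inner carbon bears one hydrogen and an amino group. N12 is the nitrogen of the amide group that stands next to the imine carbon. It carries two hydrogens, and one of them is H12.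

Two bonds change here. N12-H12 breaks and N7-H12 forms. One hydrogen leaves the amide nitrogen and arrives at the imine nitrogen. Two carbon atoms lie between N7 and N12 in the chain, and every carbon, nitrogen and oxygen keeps the neighbours it had.

The product is `[H]/[N:12]=C(\[O-])C([C@@H](N)C(N)=O)=[NH2+:7]`. N7 now holds two hydrogens and a formal positive charge, and it is still doubly bonded to its carbon, which makes an iminium group. N12 holds one hydrogen and is drawn with a double bond to the former amide carbon. The oxygen on that carbon is drawn singly bonded, with a formal negative charge. Both charges are new; the starting molecule is drawn with none. The amino group and the distant amide group look the same on both sides of the arrow.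

The starting molecule of the second reaction is `N[C:5](C(=O)O)([OH:6])[CH:2]=[C:10]=[O:11]`. C5 is a carbon with four different groups on it: an amino group, a carboxylic acid group, a hydroxyl group whose oxygen is O6, and the carbon C2. C2 bears one hydrogen and is doubly bonded to C10, and C10 is doubly bonded to O11. These three atoms are a ketene.

Here a whole group moves. C5-O6 breaks and C10-O6 forms. The hydroxyl group goes from C5 to the ketene carbon, and its hydrogen stays on O6 on both sides of the arrow. C5-C2 rises to a double bond. C10-C2 drops to a single bond. O11 is drawn doubly bonded to C10 at the start and at the end. At the transition state C5, O6, C10 and C2 form a ring of four atoms, and O11 stands outside it.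

The product is `N/[C:5](C(=O)O)=[CH:2]/[C:10](=[O:11])[OH:6]`. C10 has become the carbon of a carboxylic acid group, built from O11 and the hydroxyl group of O6. C5 is now an alkene carbon that keeps its amino group and its old acid group. The ketene is gone, two acid groups stand on one carbon-carbon double bond, and the drawing shows no formal charge anywhere.

The two reactions are alike in several ways. Each turns a molecule into an isomer of itself, each leaves an amino group untouched, and each ends with a changed group at a carbonyl carbon. They part in much else. One molecule is rich in nitrogen and bears amide groups, the other bears an acid group and a ketene. One product is drawn with two formal charges, the other with none. One moving piece is a single hydrogen, the other a hydroxyl group bound through its oxygen.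

Read off the two drawings, in the first reaction a hydrogen is among the atoms whose bonds form or break, in the second reaction none is; both start from one molecule and end as one.

All barriers here stand at ωB97M-V/def2-TZVP on geometries from B3LYP-D3(BJ)/def2-SVP in the gas phase; each barrier is counted from the minimum at the reactant end of the path. Zero-point and thermal terms come from a frequency calculation at B3LYP-D3(BJ)/def2-SVP, at 298.15 K.

The first reaction's barrier in kcal/mol: electronic energy 27.3; with zero-point energy 24.7; enthalpy 24.3; free energy (harmonic, 1 atm) 25.4; free energy (low modes after Grimme, 1 M) 25.1. The second reaction's barrier in kcal/mol: electronic energy 26.0; with zero-point energy 25.2; enthalpy 24.7; free energy (harmonic, 1 atm) 26.4; free energy (low modes after Grimme, 1 M) 25.9.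

A move of the standard state from 1 atm to 1 M changes neither free-energy barrier: one species goes in and one saddle point comes out in each reaction. Apart from the standard state, the last step moves the first reaction's barrier by about -0.3 and the second's by about -0.6 kcal/mol: the low modes' treatment after Grimme.

For the hydrogen shift between two nitrogens and the hydroxyl move onto the ketene carbon, the calculation finds that the first reaction's barrier is the higher by 1.3 kcal/mol in electronic energy; in free energy (low modes after Grimme, 1 M) no more than 1.0 kcal/mol lies between the two.

Among hydrogen shifts of its own kind the move from amide nitrogen to imine nitrogen has a place: -2.6 kcal/mol is the first reaction's zero-point step; the 276 reactions from one molecule, where a hydrogen goes from nitrogen to nitrogen, have a median of -3.5, with the first tenth at -4.4 and the last at -2.5 kcal/mol: it lies between the two tenths. With C5, O6, C10 and C2 in a ring of four, the hydroxyl move has its own company: among the 2,894 reactions from one molecule with no hydrogen among the atoms whose bonds form or break, whose changing bonds close a ring of four, the zero-point step has a median of -1.9 and its first and last tenth at -3.3 and -0.8 kcal/mol: the second reaction's, -0.8 kcal/mol, lies just at the last of these two tenths.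

Side by side, computed for both molecules, adding zero-point energy moves the first reaction's barrier by -2.6 and the second reaction's by -0.8 kcal/mol: the first reaction's step is the lower by 1.8 kcal/mol. Counting the bonds to hydrogen off the drawings gives eight in the imine amide and five in the ketene acid; the first reaction has eight modes above 2,500 cm-1 in the reactant and seven at the saddle point; the second has five and five; in both the first count equals the number of bonds to hydrogen atoms. N12-H12 is the bond to hydrogen that breaks, and of the two zero-point steps the modes above 2,500 cm-1 give -5.4 in the first reaction and +0.2 kcal/mol in the second, 5.6 kcal/mol apart, the lower in the first reaction; all other modes together give +2.8 in the first and -1.0 kcal/mol in the second. Other pairs were counted too, and as in 79 of 100 pairs of this kind, the reaction with a hydrogen among the atoms whose bonds form or break has the lower zero-point step. The modes above 2,500 cm-1 are the stretches of the bonds to hydrogen; in the first reaction the hydrogen whose bond breaks has no such stretch at the saddle point, and that stretch's zero-point energy comes off the barrier.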